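Oxazol-2-yl member: `CC(C)/[CH:7]=[S+:4]/[O-:5].c1coc([C:8]#[CH:6])n1>>CC(C)[C@H:7]1[S:4][O:5][C:8](c2ncco2)=[CH:6]1`

Methyl member: `CC(C)/[CH:7]=[S+:4]/[O-:5].C[C:8]#[CH:6]>>CC(C)[C@H:7]1[S:4][O:5][C:8](C)=[CH:6]1`

The two reactions drawn here belong to one class: read from left to right, each is a 1,3-dipolar cycloaddition of a sulfine (a thiocarbonyl oxide) to an alkyne.

Same in both: the sulfine. C7 carries an isopropyl group and a hydrogen and is double-bonded to S4, and S4 carries O5. As drawn, S4 has the formal plus charge and O5 the formal minus charge. Also the same: the alkyne's terminal carbon, C6, with its hydrogen, triple-bonded to C8.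

The bond changes are shared too. Two bonds form, C7-C6 and O5-C8. C7-S4 drops to a single bond. C6-C8, triple in the alkyne, is the double bond of the new ring.

The one thing changed is the group on C8. In the oxazol-2-yl member it is a five-membered ring holding one oxygen and one nitrogen, attached through the carbon between those two atoms. In the methyl member it is a methyl group, and the alkyne is propyne. In both members the group sits directly on a reacting atom: C8 is one end of the new O5-C8 bond.

Each product is a neutral five-membered ring running S4, O5, C8, C6, C7 and back to S4. The isopropyl group stays on C7, now a stereocentre, and the varied group stays on C8.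

Both members' barriers are counted from the separated molecules; no lower barrier is named where the two lie within 1.0 kcal/mol; the kind of energy and the medium stay the same throughout: electronic energy, in the gas phase; each structure is the one optimised at B3LYP-D3(BJ)/def2-SVP, whatever the level of its energy.

For the oxazol-2-yl member the barrier at B3LYP-D3(BJ)/def2-SVP is 9.3 kcal/mol, for the methyl member it is 10.7 kcal/mol: the oxazol-2-yl member has the lower barrier, by 1.4 kcal/mol.

The oxazol-2-yl member's barrier stands at 16.3 kcal/mol and the methyl member's at 18.3 kcal/mol at B3LYP-D3(BJ)/def2-TZVP; the oxazol-2-yl member's is the lower by 2.0 kcal/mol.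

The change from B3LYP-D3(BJ)/def2-SVP to B3LYP-D3(BJ)/def2-TZVP moves the oxazol-2-yl member's barrier by +7.0 kcal/mol and the methyl member's by +7.6 kcal/mol: the gap (the methyl member's barrier less the oxazol-2-yl member's) goes from +1.4 kcal/mol to +2.0 kcal/mol and so moves by 0.6 kcal/mol.

Among 562 counted pairs that 457 reactions of the class form, a barrier's move has a median size of 8.1 kcal/mol, a gap's move one of 0.6 kcal/mol, and eight of ten gaps move by no more than 1.0 kcal/mol; where the gap is called at B3LYP-D3(BJ)/def2-SVP, in 276 pairs, the order holds at B3LYP-D3(BJ)/def2-TZVP in 217, turns in none and is too close to call in 59; this pair is one of those counted.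

As for a further pair of this class, the gap at B3LYP-D3(BJ)/def2-TZVP is estimated as the gap at B3LYP-D3(BJ)/def2-SVP, plus or minus 1.0 kcal/mol in eight cases of ten; a single barrier is another matter: its median move, 8.1 kcal/mol, is at least twice the gap's, 0.6 kcal/mol; these numbers leave aside how near either level comes to the truth.

Here the gap moves by 0.6 kcal/mol, which is within the allowance of 1.0 kcal/mol; the pair's order holds: the oxazol-2-yl member has the lower barrier at B3LYP-D3(BJ)/def2-SVP and at B3LYP-D3(BJ)/def2-TZVP.

How often such an estimate holds was counted on some computed cases of the class; for further cases it may hold less often.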